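A: The forecaster saw the drawn structures, the bonds that change, and the method and medium asked for. It saw no number of the calculation. The reactant is `[H]/N=[N:2]\[CH2:4][CH:3](N)[CH2:1]C`, and the products are `N[CH:3]=[CH2:4]` and `[H]/N=[N:2]\[CH2:1]C`.

B: What do the drawings alone say?

A: In the reactant C3 carries the amino group and is bonded to C1 and to C4, and C4 is bonded to N2. In the products C1 sits on N2. So C1-N2 forms, C3-C1 breaks and C4-N2 breaks, and C3-C4 rises to a double bond. The four reacting atoms make a ring of four at the saddle point.

B: And what did the forecaster make of that ring?

A: The forecaster reasoned that two sigma bonds would have to be given up for one sigma bond and one pi bond. It thought that overlap around so small a ring would be poor. The forecaster judged that the migrating primary alkyl carbon could not spread out any electron deficiency, so it expected a costly step. It thought the amino group might help a bit through the forming double bond.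

B: And the geometry?

A: The forecaster pictured both breaking bonds as stretched and the new bond as partly made. It reasoned that making and breaking would run to like extents, so it expected a central transition state.

B: Then the geometry as the calculation has it.

A: The calculation gives 2.03 Å for C1-N2 and 2.42 Å for C3-C1 and 1.54 Å for C4-N2 at the transition state.

B: Lengths alone say nothing about shares of change. What counts as a bond order here?

A: On the scheme: the charges are IAO charges and the bond orders are of Wiberg's kind, in the IAO basis, at B3LYP-D3(BJ)/def2-SVP on the data set's geometries. On the breaking carbon-carbon bond, C3-C1 stands at 69% of its change in bond order at the transition state. On the other two, C1-N2 stands at 46% of its change in bond order, and C4-N2 stands at 11% of its change in bond order.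

B: And the two breaking bonds set side by side?

A: In bond orders, the bond order of C4-N2 at the transition state, 0.88, is larger than that of C3-C1, 0.31. The calculation also gives a C3-C4 bond order of 1.09 at the transition state and a synchronicity of 0.64 at the transition state.

B: What of the average?

A: Over the three, on average the three forming and breaking bonds stand at 42% of their change in bond order at the transition state.

B: Now the energies. Whose are they, and on what convention?

A: On the convention: unless something else is named, an energy here is an electronic energy at B3LYP-D3/TZVP in the gas phase, and a barrier is counted from the reactant as the data set optimised it on its own. The RGD1 data set gives the energies, at B3LYP-D3/TZVP; ours, on the set's geometries, are the bond orders and charges, at B3LYP-D3(BJ)/def2-SVP; the set assigned the saddle point to this reaction with a trained classifier, and it reports no path followed from it at a DFT level.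

B: How high is the climb?

A: The calculation gives a barrier in electronic energy at B3LYP-D3/TZVP in the gas phase (above the reactant as the data set optimised it on its own) that comes to 76.4 kcal/mol.

B: And the two sides against each other?

A: The calculation gives a reaction energy in electronic energy at B3LYP-D3/TZVP in the gas phase (between the molecules of the two sides, each as the data set optimised it on its own) that comes to 20.7 kcal/mol. For the way back it gives a 55.8 kcal/mol reverse barrier in electronic energy at B3LYP-D3/TZVP in the gas phase (above the separate products, each as the data set optimised it on its own).

B: Then the verdicts, item by item. The barrier?

A: On the barrier: the blind forecast of 63.0 kcal/mol for the barrier in electronic energy at B3LYP-D3/TZVP in the gas phase (above the reactant as the data set optimised it on its own) was 13.4 kcal/mol too low.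

B: The new bond?

A: On its length: the blind forecast of 2.15 Å for C1-N2 at the transition state was 0.12 Å too long, which counts as a hit.

B: The bond from C4 to nitrogen?

A: On that length: the forecast of 2.05 Å for C4-N2 was 0.51 Å too long.

B: And the position of the transition state?

A: On the position: the blind forecast that the transition state would be central holds: this is a central transition state.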